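`C[C:2](C)=[NH:5].C=[C:9]=[C:1](C)[CH2:6]O`

Which of the bonds C2-C9, N5-H6 and C6-H6 are made and which are broken in this step, `C[C:2](C)=[NH:5].C=[C:9]=[C:1](C)[CH2:6]O>>C=[C:9](/[C:1](C)=[CH:6]\O)[C:2](C)(C)[NH2:5]`? C2-C9 and N5-H6 form in the step, and C6-H6 breaks. By its class are meant the steps of two public data sets, computed anew, that share its pattern of bonds formed, broken and changed in order between the same elements.

What does the imine bring to the step? `C[C:2](C)=[NH:5]` is the imine of acetone. Its carbon, C2, carries two methyl groups and a double bond to N5. N5 carries one hydrogen, and that hydrogen takes no part in the bond changes.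

What does the other molecule bring? `C=[C:9]=[C:1](C)[CH2:6]O` is an allene that also holds an alcohol group. C9 is the middle carbon of the allene, with one double bond to a terminal methylene group and another to C1. C1 carries a methyl group and is joined by a single bond to C6. C6 carries the hydroxyl group, the hydrogen H6 and a second hydrogen.

Where do the two molecules meet? C2 of the imine bonds to C9 of the allene, and H6 passes from C6 to N5. At the saddle point the reacting atoms C2, N5, H6, C6, C1 and C9 form a ring of six atoms.

What becomes of the double bonds? C2-N5 drops to a single bond. C9-C1 drops to a single bond. C1-C6 rises to a double bond. The double bond from C9 to the methylene group stands on both sides of the reaction.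

What is new in `C=[C:9](/[C:1](C)=[CH:6]\O)[C:2](C)(C)[NH2:5]`? A carbon-carbon bond now joins C2 to C9. N5 is an amino group with two hydrogens on C2, and C6 is the hydroxyl-bearing carbon of an enol, with one hydrogen left.

Geometries from B3LYP-D3(BJ)/def2-SVP; on them electronic energies in the gas phase, barriers from the separated molecules. At M06-2X/def2-TZVP this step's barrier is 35.0 kcal/mol, at ωB97M-V/def2-TZVP 36.2 kcal/mol: a move by +1.2 kcal/mol. Of its class 52 steps are computed alike: for them that move has a median of +1.4 kcal/mol, and eight of ten lie between +0.3 kcal/mol and +2.1 kcal/mol: this step lies inside that span. For a next step of this class computed alike: add the class's median to the barrier at M06-2X/def2-TZVP and allow for 1.1 kcal/mol: in eight of ten or more of these steps the sum lay that near the barrier at ωB97M-V/def2-TZVP. For this step the sum is 36.4 kcal/mol and the barrier at ωB97M-V/def2-TZVP 36.2 kcal/mol: 0.2 kcal/mol apart, within the allowance; with nothing added the two barriers lie 1.2 kcal/mol apart; this step is itself among the 52 steps counted.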